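`C#[C:8][CH:6](N)/[CH:1]=[CH:4]\[CH3:3]`

The ring of reacting atoms in which the bonds change at the saddle point has six members, C6, C8, H3, C3, C4 and C1, in this reaction: `C#[C:8][CH:6](N)/[CH:1]=[CH:4]\[CH3:3]>>N/[CH:6]=[CH:1]/[CH:4]=[CH2:3].C#[CH:8]`. A class here gathers steps in which the same bonds change; in this step a carbon-hydrogen bond forms, a carbon-carbon bond breaks, a carbon-hydrogen bond breaks, two carbon-carbon single bonds become double bonds and a carbon-carbon double bond becomes a single bond; its fellow members are steps that start from one molecule, from two public data sets, recomputed here. The class takes in which changing bonds share an atom and leaves out all else in a structure; in size the members go up to 9 non-hydrogen atoms. The reactant, `C#[C:8][CH:6](N)/[CH:1]=[CH:4]\[CH3:3]`, is a chain of six carbon atoms with one amino group. C6 is the amine carbon: it bears the amino group and one hydrogen, and it links C8, the inner carbon of a terminal ethynyl group, to the alkene carbon C1. The double bond C1-C4 is drawn cis, with C6 on C1 and the methyl carbon C3 on C4 on the same side. H3 is one of the three hydrogens of that methyl group, and C8 bears no hydrogen in the reactant. The C3-H3 bond breaks, the C8-H3 bond forms, and C6-C8 breaks. C1-C4 drops to a single bond. C6-C1 rises to a double bond, and C3-C4 rises to a double bond. The products are ethyne, `C#[CH:8]`, in which C8 now bears the former H3, and an amino-substituted butadiene, `[CH2:3]=[CH:4]/[CH:1]=[CH:6]/N`, with C3 as a methylene end and C6 as an alkene carbon bearing the amino group. The two barriers told here count from the minimum at the reactant end of the path; in this class one molecule passes through the saddle point; all at B3LYP-D3(BJ)/def2-SVP in the gas phase, the geometries and harmonic frequencies too. A barrier with zero-point energy is the electronic barrier plus the change in the energy that vibrations retain at absolute zero. The electronic barrier of this step, 50.1 kcal/mol, becomes 46.3 kcal/mol with zero-point energy: the correction amounts to -3.8 kcal/mol. Among 30 steps of this class the correction runs from -5.7 kcal/mol to -3.9 kcal/mol in four cases of five, with -4.6 kcal/mol as its median; the step told here lies over that range. On a further step of the class take 4.6 kcal/mol off the electronic barrier and keep a margin of 1.1 kcal/mol: that held in at least four of five counted steps. Tried on this step: 50.1 kcal/mol with 4.6 kcal/mol taken off comes to 45.5 kcal/mol; the calculation gives 46.3 kcal/mol: 0.8 kcal/mol off, inside the margin; the margin is the greater distance from the median to an end of the range, so a step past the end nearer the median may still fall inside it. B3LYP-D3(BJ)/def2-SVP puts this step's electronic barrier too low: on the same geometries ωB97M-V/def2-TZVP gives 58.7 kcal/mol.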